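`C[C@@H:1]([CH:6]=[CH2:7])[O:2][C:8](C(Cl)(Cl)Cl)=[NH:3]`

Start with what is on the paper. The reactant has a secondary carbon, C1, that carries a methyl group, a hydrogen and the oxygen O2. Next to C1 sits C6, the inner carbon of a terminal alkene, and C7 is the methylene end of that alkene. O2 leads on to C8, which bears a trichloromethyl group and a double bond to N3, and N3 carries one hydrogen. Read along the molecule, that makes a chain of six atoms: N3, C8, O2, C1, C6, C7. The nitrogen stands at one end of this chain and the alkene's methylene end at the other.

The step as drawn is `C[C@@H:1]([CH:6]=[CH2:7])[O:2][C:8](C(Cl)(Cl)Cl)=[NH:3]>>C/[CH:1]=[CH:6]\[CH2:7][NH:3][C:8](C(Cl)(Cl)Cl)=[O:2]`. As drawn, from left to right, this step is a [3,3]-sigmatropic rearrangement of an allylic imidate to an amide (the Overman type).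

Set the two sides against each other. N3-C7 forms and O2-C1 breaks. C8-O2 rises to a double bond, and so does C1-C6. N3-C8 drops to a single bond, and so does C6-C7. In the product, N3 sits between C7 and C8, C8 carries a double bond to O2, and the alkene lies between C1 and C6, with the methyl group still on C1. Nothing on the trichloromethyl group is among the bonds that change. In the calculation, the six reacting atoms form a ring at the transition state, and that ring is a chair.

What would a forecaster make of these drawings? The forecaster reasoned that the trichloromethyl group would pull electrons away from C8. It reasoned that this pull should make O2 a good home for the electrons set free as O2-C1 loosened. The forecaster pictured positive charge spread over C1, C6 and C7, with negative charge on the imidate part. It expected the methyl group on C1 to help carry that positive charge. The forecaster concluded that O2-C1 should change ahead of N3-C7 along the path. It expected all of this to happen in a single concerted event, through one transition state and with no intermediate. The forecaster judged that the transition state should sit central on the path. The forecaster also guessed a height for the barrier from the neutral reactant and the secondary carbon at C1.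

Now to the calculation, and two conventions come with it. Barriers are counted from the minimum at the reactant end of the path; unless something else is named they are given in electronic energy, in the gas phase, at B3LYP-D3(BJ)/def2-SVP. The bond orders are of Wiberg's kind, in the IAO basis.

Where on the path does the top of the climb stand? The transition state comes at 45% of the stretch of the path in which the bonds change. The two bonds to watch there are the new one, N3-C7, and the old one, O2-C1. 45% into the stretch of the path in which the bonds change, the electronic energy at B3LYP-D3(BJ)/def2-SVP in the gas phase stands at 31.0 kcal/mol above the minimum at the reactant end of the path; N3-C7 is 2.25 Å long (bond order 0.27), O2-C1 is 2.00 Å long (0.35). At the transition state, N3-C7 is less advanced than O2-C1.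

How high is that climb? It comes out as a 31.0 kcal/mol barrier in electronic energy above the minimum at the reactant end of the path at B3LYP-D3(BJ)/def2-SVP in the gas phase. Beside it stands a 37.4 kcal/mol barrier in electronic energy above the minimum at the reactant end of the path at ωB97M-V/def2-TZVP//B3LYP-D3(BJ)/def2-SVP in the gas phase. On the height, the blind forecast of 29.0 kcal/mol for the barrier in electronic energy above the minimum at the reactant end of the path at B3LYP-D3(BJ)/def2-SVP in the gas phase was 2.0 kcal/mol too low, which counts as a hit. For the place of the top on the path, the blind forecast that the transition state would be central holds: judged by how far the bond changes have come, the transition state is central.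

On the far side of the top, the same pair of bonds is the thing to look at again. 74% into the stretch of the path in which the bonds change, the electronic energy at B3LYP-D3(BJ)/def2-SVP in the gas phase stands at 21.7 kcal/mol above the minimum at the reactant end of the path; N3-C7 is 1.91 Å long (bond order 0.65), O2-C1 is 2.28 Å long (0.10). At 74% of that stretch the path is not yet at its end: the energy there lies 40.6 kcal/mol above the minimum at the product end of the path. The step has a reaction energy of -18.9 kcal/mol in electronic energy between the minima at the two ends of the path at B3LYP-D3(BJ)/def2-SVP in the gas phase.

And do the two bonds change together or one after the other? O2-C1 reaches half of its change at 37% of the stretch of the path in which the bonds change, and N3-C7 reaches half of its change at 62% of that stretch. On the sequence of the pair, the blind forecast that O2-C1 would change before N3-C7 along the path holds: along the path N3-C7 lags behind O2-C1. The forecast that the path would run in one stage holds: along the path the bonds change in one stage.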